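`c1ccc([C:2]#[N+:4][S-:7])cc1.COC[C:8]#[CH:6]>>COC[c:8]1[s:7][n:4][c:2](-c2ccccc2)[cH:6]1`

`c1ccc([C:2]#[N+:4][S-:7])cc1.Cl[C:8]#[CH:6]>>Cl[c:8]1[s:7][n:4][c:2](-c2ccccc2)[cH:6]1`

The two reactions shown share their class: either one, taken from left to right as drawn, is a 1,3-dipolar cycloaddition of a nitrile sulfide to an alkyne.

The methoxymethyl member and the chloro member start from one and the same nitrile sulfide, the chain of C2, N4 and S7 with a phenyl group on C2. In both, the second molecule on the left-hand side is a terminal alkyne, with hydrogen on C6 and the varied group on C8. As drawn, the nitrile sulfide has a positive formal charge on N4 and a negative one on S7. The right-hand side of each reaction is a single neutral molecule with a five-membered ring, running from S7 through N4, C2, C6 and C8 back to S7. Two bonds form, C2-C6 and S7-C8, and they join the two molecules into that ring. The triple bonds C2-N4 and C6-C8 are gone, although each of these atom pairs remains joined in the ring. The one group that is changed stands on C8, an atom whose bonds change, on both sides. In the methoxymethyl member, C8 carries the methoxymethyl group through its methylene carbon; in the chloro member, C8 carries a chlorine atom directly. On the left-hand side, C8 is an alkyne carbon; on the right-hand side, it is a ring carbon bonded to S7 and C6.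

Lower means more negative or less positive, and a lower member is named only where the two differ by more than 1.0 kcal/mol; the structures of reactants and products were optimised once, at B3LYP-D3(BJ)/def2-SVP, and both levels use them; only the level changes; the reaction energies stay electronic and in the gas phase; either member's reaction energy is a difference between the separate, relaxed molecules of the two sides: right-hand side less left-hand side.

The methoxymethyl member has a reaction energy of -80.8 kcal/mol at M06-2X/def2-TZVP, the chloro member one of -83.3 kcal/mol; the difference comes to 2.5 kcal/mol, and the lower value belongs to the chloro member.

At ωB97M-V/def2-TZVP, -87.4 kcal/mol is computed as the reaction energy of the methoxymethyl member, -90.4 kcal/mol as that of the chloro member; the chloro member's reaction energy is the lower of the two, by 3.0 kcal/mol.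

Run the chloro member's reaction forwards and the methoxymethyl member's backwards, on paper: the energy of that exchange is the chloro member's reaction energy less the methoxymethyl member's.

The shifts from M06-2X/def2-TZVP to ωB97M-V/def2-TZVP are -6.6 kcal/mol (the methoxymethyl member) and -7.1 kcal/mol (the chloro member); the difference reads -2.5 kcal/mol at M06-2X/def2-TZVP and -3.0 kcal/mol at ωB97M-V/def2-TZVP and so changes by 0.5 kcal/mol.

In this class, where 434 pairs of 325 reactions are counted, signs aside, the median is 7.1 kcal/mol for a reaction energy's shift and 0.2 kcal/mol for a difference's change, and 0.6 kcal/mol bounds the change in eight pairs out of ten; ranking is possible at M06-2X/def2-TZVP for 235 pairs: at ωB97M-V/def2-TZVP the ranking comes out the same in 222, opposite in none, too close to call in 13; the pairs counted for the class include this pair.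

On a further pair from this class, the difference at M06-2X/def2-TZVP is kept as the estimate at ωB97M-V/def2-TZVP, with 0.6 kcal/mol either way covering eight cases out of ten; in 222 of the 235 ranked pairs the lower member stays the same; a difference changes by 0.2 kcal/mol in the median, a reaction energy on its own shifts by 7.1 kcal/mol: at least twice as much; the counts compare one setting with the other and give no verdict on either level.

This pair's own difference changes by 0.5 kcal/mol between the two settings, within the rule's 0.6 kcal/mol; the chloro member stays the lower member, at M06-2X/def2-TZVP and at ωB97M-V/def2-TZVP.

How often such an estimate holds was counted on some computed cases of the class; for further cases it may hold less often.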